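`CC(=O)/[CH:3]=[N+:8](/C)[O-:1].C[C:9](C)=[CH:7][N+](=O)[O-]`

The ring in which the bonds change holds five atoms at the saddle point, C3, N8, O1, C7 and C9, and the step it belongs to is drawn as `CC(=O)/[CH:3]=[N+:8](/C)[O-:1].C[C:9](C)=[CH:7][N+](=O)[O-]>>CC(=O)[C@H:3]1[N:8](C)[O:1][C@H:7]([N+](=O)[O-])[C:9]1(C)C`. As drawn, from left to right, this step is a 1,3-dipolar cycloaddition of a nitrone to an alkene. In the left-hand molecule, C3 carries the acetyl group and is double-bonded to N8, which bears a methyl group and O1 with its negative charge. In the other reactant, C9 carries two methyl groups and is double-bonded to C7, which bears the nitro group. The new bonds are C3-C9 and O1-C7. C3-N8 drops to a single bond, and C9-C7 drops to a single bond. The product keeps the acetyl group on C3, the nitro group on C7 and the two methyl groups on C9. The transition state is endo, with nitro as the reference group, and s-trans at the carbonyl group on C3.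

The saddle point and the minima on both sides were optimised at B3LYP-D3(BJ)/def2-SVP, and every other level named below is a single point on those geometries. How high is the barrier, what is the reaction energy, and how far do these numbers differ from level to level? Here the level is B3LYP-D3(BJ)/def2-SVP in the gas phase, energies are told in electronic energy and a barrier is measured from the separated molecules, save where something else is named. For the saddle point, the calculation gives a barrier of 11.2 kcal/mol in electronic energy above the separated molecules at B3LYP-D3(BJ)/def2-SVP in the gas phase. The step as a whole comes with a reaction energy of -28.8 kcal/mol in electronic energy between the separate, relaxed molecules of the two sides at B3LYP-D3(BJ)/def2-SVP in the gas phase. What does the dispersion term contribute to that barrier? In the calculation, at B3LYP-D3(BJ)/def2-SVP, in electronic energy, the D3(BJ) dispersion term lowers the barrier, counted from the separated molecules, by 11.7 kcal/mol.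

Five further levels remain, each a single point. The next one carries a barrier of 22.9 kcal/mol in electronic energy above the separated molecules at B3LYP/def2-SVP//B3LYP-D3(BJ)/def2-SVP in the gas phase. Next to it stands a reaction energy of -17.8 kcal/mol in electronic energy between the separate, relaxed molecules of the two sides at B3LYP/def2-SVP//B3LYP-D3(BJ)/def2-SVP in the gas phase. With the basis set changed, the saddle point has a barrier of 23.3 kcal/mol in electronic energy above the separated molecules at B3LYP/6-31G(d)//B3LYP-D3(BJ)/def2-SVP in the gas phase. The step as a whole then has a reaction energy of -17.6 kcal/mol in electronic energy between the separate, relaxed molecules of the two sides at B3LYP/6-31G(d)//B3LYP-D3(BJ)/def2-SVP in the gas phase. With B3LYP-D3(BJ)/def2-SVP as the reference, B3LYP/6-31G(d)//B3LYP-D3(BJ)/def2-SVP gives a barrier, counted from the separated molecules, that is 12.1 kcal/mol higher, in electronic energy in the gas phase.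

Another single point yields a barrier of 9.5 kcal/mol in electronic energy above the separated molecules at PBE0-D3(BJ)/def2-SVP//B3LYP-D3(BJ)/def2-SVP in the gas phase. For the whole step it yields a reaction energy of -35.7 kcal/mol in electronic energy between the separate, relaxed molecules of the two sides at PBE0-D3(BJ)/def2-SVP//B3LYP-D3(BJ)/def2-SVP in the gas phase. With B3LYP-D3(BJ)/def2-SVP as the reference, PBE0-D3(BJ)/def2-SVP//B3LYP-D3(BJ)/def2-SVP gives a barrier, counted from the separated molecules, that is 1.7 kcal/mol lower, in electronic energy in the gas phase.

The last two levels come from one family of names. The first of them has a barrier of 12.4 kcal/mol in electronic energy above the separated molecules at ωB97X-D/def2-SVP//B3LYP-D3(BJ)/def2-SVP in the gas phase. Beside that barrier stands a reaction energy of -37.3 kcal/mol in electronic energy between the separate, relaxed molecules of the two sides at ωB97X-D/def2-SVP//B3LYP-D3(BJ)/def2-SVP in the gas phase. With B3LYP-D3(BJ)/def2-SVP as the reference, ωB97X-D/def2-SVP//B3LYP-D3(BJ)/def2-SVP gives a barrier, counted from the separated molecules, that is 1.2 kcal/mol higher, in electronic energy in the gas phase. The final single point, with its triple-zeta basis set, has a barrier of 16.2 kcal/mol in electronic energy above the separated molecules at ωB97M-V/def2-TZVP//B3LYP-D3(BJ)/def2-SVP in the gas phase. Beside that barrier stands a reaction energy of -35.3 kcal/mol in electronic energy between the separate, relaxed molecules of the two sides at ωB97M-V/def2-TZVP//B3LYP-D3(BJ)/def2-SVP in the gas phase. With B3LYP-D3(BJ)/def2-SVP as the reference, ωB97M-V/def2-TZVP//B3LYP-D3(BJ)/def2-SVP gives a barrier, counted from the separated molecules, that is 5.0 kcal/mol higher, in electronic energy in the gas phase.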